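I read the ether as drawn: `C[C:6](=[CH2:9])[O:2][CH2:5]/[CH:4]=[CH:3]/c1ccc(F)cc1`. C6 carries a methyl group. C6 is double bonded to C9, a methylene end. C6 is also single bonded to O2. O2 leads on to C5, a methylene carbon. C5 is bonded to C4, and C4 is double bonded to C3. C4 and C3 each carry one hydrogen. C3 carries a benzene ring, with a fluorine on the ring position opposite. The ring and C5 stand trans across the double bond.

I count along the chain: C9, C6, O2, C5, C4, C3. That makes six atoms, and the two ends are C9 and C3. I commit to joining those ends.

Here is the change I have to run: `C[C:6](=[CH2:9])[O:2][CH2:5]/[CH:4]=[CH:3]/c1ccc(F)cc1>>C[C:6]([CH2:9][C@@H:3](c1ccc(F)cc1)[CH:4]=[CH2:5])=[O:2]`. C9-C3 forms. O2-C5 breaks. C6-O2 rises to a double bond, so a ketone appears. C5-C4 rises to a double bond, so C5 becomes the end of a vinyl group. C9-C6 drops to a single bond. C4-C3 drops to a single bond. C3 now carries the benzene ring, the vinyl group and the chain to the ketone. The product is `C=C[C@@H](CC(C)=O)c1ccc(F)cc1`.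

Where is the fork? The drawn bonds give none. Both paths make C9-C3 and break O2-C5. Both reach the same product as drawn. They go by two names, the boat path and the chair path. The names describe the ring of six atoms at the saddle point. Its atoms lie roughly as in the boat form of cyclohexane on one path and as in the chair form on the other.

What should the two shapes do to the barrier? The forecaster reasoned that the boat would bring C9 and C3 and their substituents into near-eclipsed positions. It argued that the boat would also push the benzene ring on C3 toward the methyl on C6. In the chair that ring should sit in an equatorial-like position. The forecaster assumed that the fluorine would tune both paths about equally. The forecaster expected that the chair path would lie clearly below the boat path. It guessed a size for that gap as well.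

Unless the sentence names something else, read every energy as electronic energy at ωB97M-V/def2-TZVP on geometries from B3LYP-D3(BJ)/def2-SVP in the gas phase and every barrier as measured from the reactant at its lowest located minimum. As for the order of the two paths, the blind forecast that the chair path would have the lower barrier holds: the barrier in electronic energy above the reactant at its lowest located minimum at ωB97M-V/def2-TZVP//B3LYP-D3(BJ)/def2-SVP in the gas phase on the chair path, 32.4 kcal/mol, is lower than that on the boat path, 35.3 kcal/mol. The blind forecast of 5.5 kcal/mol for the gap by which the chair path would lie below the other, both barriers taken in electronic energy above the reactant at its lowest located minimum at ωB97M-V/def2-TZVP//B3LYP-D3(BJ)/def2-SVP in the gas phase, came out 2.6 kcal/mol too large.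

I walk each path to its saddle point now, looking at geometry alone. Bond orders are Wiberg bond orders in the IAO basis, at B3LYP-D3(BJ)/def2-SVP. The transition state is central in both paths.

I take the boat path. The optimised saddle point has lengths of 2.45 Å for C9-C3 and 2.02 Å for O2-C5 at the boat transition state. At the boat transition state, C9-C3 is less advanced than O2-C5.

I turn to the chair path and set its two distances beside those. C9-C3 at the chair transition state, 2.37 Å, is shorter than that bond at the boat transition state, 2.45 Å. In the calculation, O2-C5 at the boat transition state, 2.02 Å, is longer than that bond at the chair transition state, 1.97 Å. At the chair transition state, O2-C5 is further along than C9-C3. Does the balance between the two bonds differ from path to path? The two paths are about the same in the share of its change in bond order that C9-C3 has made and the share of its change in bond order that O2-C5 has made, all at the transition state.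

Now I settle the energies. The chair path is favoured over the boat path, of the paths computed, and the barrier in electronic energy above the reactant at its lowest located minimum at ωB97M-V/def2-TZVP//B3LYP-D3(BJ)/def2-SVP in the gas phase of the chair path lies 2.9 kcal/mol below that of the boat path. The calculation holds another pair of barriers: the barrier in electronic energy above the reactant at its lowest located minimum at B3LYP-D3(BJ)/def2-SVP in the gas phase on the boat path, 28.5 kcal/mol, is higher than that on the chair path, 26.6 kcal/mol. What of the energy of the whole change? The reaction energy in electronic energy between the reactant and the product, each at its lowest located minimum at ωB97M-V/def2-TZVP//B3LYP-D3(BJ)/def2-SVP in the gas phase on the boat path, -17.4 kcal/mol, and that on the chair path, -17.4 kcal/mol, are about the same.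

I have one question left. Does the C9-C3 distance at the transition state go along with the barrier in this pair?

In this pair the lower barrier in electronic energy above the reactant at its lowest located minimum at ωB97M-V/def2-TZVP//B3LYP-D3(BJ)/def2-SVP in the gas phase goes with the shorter C9-C3 distance at the transition state.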